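Take the drawing the forecaster saw, class: `C/[N:7]=[CH:6]/[CH:2]=[CH:3]\[O:9][C:5](=O)c1ccoc1>>C[N:7](/[CH:6]=[CH:2]\[CH:3]=[O:9])[C:5](=O)c1ccoc1`. The forecaster thought of the carbonyl carbon C5 at once, and it reasoned that the imine nitrogen N7 should attack there while O9 would detach from that same carbon.

Before we follow that thought, read the structures with me. On the left, N7 bears a methyl group and is double-bonded to C6. C6 is joined to C2, C2 is double-bonded to C3, and C3 carries O9. O9 is the single-bonded oxygen of an ester whose carbonyl carbon is C5, and C5 also carries a furan ring. On the right, N7 is bonded to the methyl group, to C6 and to C5, and C3 has become an aldehyde carbon. What must change? N7-C5 forms and O9-C5 breaks, and both of those bonds touch C5. Along the chain, C6-C2 rises to a double bond and C3-O9 rises to a double bond. N7-C6 drops to a single bond, and C2-C3 drops to a single bond.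

The step drawn here, read from left to right, is a 1,5-shift of an acyl group from oxygen to nitrogen.

So what can you reason out with only this in hand? The forecaster judged the imine nitrogen to be no strong nucleophile, since its lone pair was expected to lie in the plane and to belong to a conjugated azadiene. It reasoned that the leaving oxygen should be stabilised by conjugation into the forming aldehyde. The furan-carbonyl group on C5 was thought to make that carbon somewhat more electrophilic. The forecaster expected a product with a conjugated amide and an aldehyde to be more stable than the imine and enol ester. From there it pictured a transition state in the middle of the path, with both partial bonds long and comparable. Which of the two should be the longer? The forecaster expected the forming nitrogen-carbon bond to be slightly longer than the breaking carbon-oxygen bond. It reasoned that bond formation would trail bond breaking when a neutral nitrogen displaced an oxygen carrying away developing negative charge. The forecaster assumed a neutral transfer with no catalyst, and it judged the barrier on that ground.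

Now turn to the calculation, and start with the bond that has to go. The ester linkage opens the story with an O9-C5 distance of 1.38 Å at the reactant end of the path. Next comes an O9-C5 distance of 1.55 Å at the transition state. The forecast of 1.85 Å for O9-C5 is 0.30 Å longer than the calculated value.

What about the incoming nitrogen? It ends up with an N7-C5 distance of 1.43 Å at the product end of the path. On the way there, the optimised structure has an N7-C5 distance of 1.83 Å at the transition state. The forecast of 1.95 Å for N7-C5 is 0.12 Å longer than the calculated value and counts as a hit.

Distances are one measure, and the next measure needs its convention stated. Charges are IAO charges and bond orders are Wiberg bond orders in the IAO basis, at B3LYP-D3(BJ)/def2-SVP. The saddle point carries a bond order of 0.47 for N7-C5 at the transition state and a bond order of 0.68 for O9-C5. Along the chain you find a bond order of 1.23 for C6-C2 and a bond order of 1.56 for C2-C3. At its two ends you find a bond order of 1.25 for C3-O9 and a bond order of 1.65 for N7-C6.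

How far along is all of this? N7-C5 has covered 45% of the way to its product bond order, and O9-C5 has covered 31% of the way to its product bond order. By this measure, the forecast that bond formation would trail bond breaking does not hold. On average the two forming and breaking bonds stand at 38% of their change in bond order. The computed structure has a synchronicity of 0.81 at the transition state. The blind forecast that the transition state would be central does not hold: the transition state is early.

Now look at the atoms themselves. Nitrogen goes from a charge of -0.26 e on N7 at the reactant end of the path to a charge of -0.17 e on N7 at the transition state. The oxygen goes from a charge of -0.32 e on O9 at the reactant end of the path to a charge of -0.35 e on O9 at the transition state. The carbon in the middle goes from a charge of 0.53 e on C5 at the reactant end of the path to a charge of 0.50 e on C5 at the transition state.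

That leaves the energy, so fix the convention for it. Unless something else is named, an energy here is an electronic energy at ωB97M-V/def2-TZVP on geometries from B3LYP-D3(BJ)/def2-SVP in the gas phase, and a barrier is counted from the reactant at its lowest located minimum. For the whole step, the calculation gives a -5.4 kcal/mol reaction energy in electronic energy between the separate, relaxed molecules of the two sides at ωB97M-V/def2-TZVP//B3LYP-D3(BJ)/def2-SVP in the gas phase.

Does a surrounding medium touch the climb? Going from the gas phase to the SMD (solvation model based on density) continuum model of toluene at B3LYP-D3(BJ)/def2-SVP, in electronic energy, lowers the barrier, counted from the reactant at its lowest located minimum, by 1.9 kcal/mol. Going from the gas phase to the SMD (solvation model based on density) continuum model of acetonitrile at B3LYP-D3(BJ)/def2-SVP, in electronic energy, lowers the barrier, counted from the reactant at its lowest located minimum, by 3.6 kcal/mol.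

And how high is the climb itself? On the geometries optimised at B3LYP-D3(BJ)/def2-SVP, the saddle point's and those of the minima on both sides, the barrier in electronic energy above the reactant at its lowest located minimum in the gas phase comes to 12.6 kcal/mol at B3LYP-D3(BJ)/def2-SVP, 17.2 kcal/mol at B3LYP/6-31G(d), 13.0 kcal/mol at M06-2X/6-311+G(d,p), 12.9 kcal/mol at ωB97X-D/6-311+G(d,p) and 13.6 kcal/mol at ωB97M-V/def2-TZVP. The blind forecast of 31.0 kcal/mol for the barrier in electronic energy above the reactant at its lowest located minimum at ωB97M-V/def2-TZVP//B3LYP-D3(BJ)/def2-SVP in the gas phase lies 17.4 kcal/mol over the calculated value.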